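Start from the drawing: `C/[C:9]([CH3:2])=[CH:5]/[CH:6]=[N:3]/Cc1ccccc1>>C[C:9](=[CH2:2])/[CH:5]=[CH:6]\[NH:3]Cc1ccccc1`. N3 carries the benzyl group and sits doubly bonded to C6. C6 and C5 each hold one hydrogen and link N3 to C9. C9 carries two methyl groups, and C2 is the carbon of one of them, with H2 on it. Reading across the arrow, H2 has left C2 and stands on N3, so H2-C2 breaks and H2-N3 forms. The benzyl group stays on N3 on both sides. Along the chain, C2-C9 rises to a double bond and C5-C6 rises to a double bond, while C9-C5 drops to a single bond and C6-N3 drops to a single bond.

The step drawn here, read from left to right, is a [1,5] sigmatropic shift of hydrogen from a methyl group, cis to the imine carbon and facing the lone pair of nitrogen, to the nitrogen of a 1-azadiene, giving a dienamine.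

The saddle point and the minima on both sides were optimised at B3LYP-D3(BJ)/def2-SVP, and each other level in these notes is a single point on those structures. Questions for later me: how high is the barrier at the level of the optimisation, what do the two single points give, and how far apart do those numbers lie?

Convention for everything below: barriers are counted from the reactant at its lowest located minimum; unless something else is named they are given in electronic energy, in the gas phase, at B3LYP-D3(BJ)/def2-SVP.

Barriers come next. The optimisation itself gives the step a barrier in electronic energy above the reactant at its lowest located minimum at B3LYP-D3(BJ)/def2-SVP in the gas phase that comes to 25.7 kcal/mol. The first single point returns a barrier in electronic energy above the reactant at its lowest located minimum at B3LYP/6-31G(d)//B3LYP-D3(BJ)/def2-SVP in the gas phase that comes to 30.8 kcal/mol. The second single point returns a barrier in electronic energy above the reactant at its lowest located minimum at PBE0-D3(BJ)/def2-SVP//B3LYP-D3(BJ)/def2-SVP in the gas phase that comes to 23.9 kcal/mol.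

Now the two ends of the path, in the same order of levels. The optimisation has a reaction energy of 2.6 kcal/mol in electronic energy between the separate, relaxed molecules of the two sides at B3LYP-D3(BJ)/def2-SVP in the gas phase. The first single point gives a reaction energy of 7.8 kcal/mol in electronic energy between the separate, relaxed molecules of the two sides at B3LYP/6-31G(d)//B3LYP-D3(BJ)/def2-SVP in the gas phase. The second one gives a reaction energy of 2.2 kcal/mol in electronic energy between the separate, relaxed molecules of the two sides at PBE0-D3(BJ)/def2-SVP//B3LYP-D3(BJ)/def2-SVP in the gas phase.

Back to the barrier, then: how far does each single point lie from the optimisation's number? Taking the first single point, in electronic energy in the gas phase, the change from B3LYP-D3(BJ)/def2-SVP to B3LYP/6-31G(d)//B3LYP-D3(BJ)/def2-SVP raises the barrier, counted from the reactant at its lowest located minimum, by 5.1 kcal/mol. Taking the second, in electronic energy in the gas phase, the change from B3LYP-D3(BJ)/def2-SVP to PBE0-D3(BJ)/def2-SVP//B3LYP-D3(BJ)/def2-SVP lowers the barrier, counted from the reactant at its lowest located minimum, by 1.8 kcal/mol.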